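`FC(F)(F)[C:3](=[NH:9])[O:4][CH2:2]/[CH:7]=[CH:1]/C1CC1`

What do people mean by the barrier of this step, when several different numbers get quoted for one saddle point?

Begin with the ring of six atoms in which the bonds change, N9, C3, O4, C2, C7 and C1, which you can trace in the reaction as drawn: `FC(F)(F)[C:3](=[NH:9])[O:4][CH2:2]/[CH:7]=[CH:1]/C1CC1>>FC(F)(F)[C:3]([NH:9][C@@H:1](C1CC1)[CH:7]=[CH2:2])=[O:4]`. At the transition state these six atoms form a chair. Now read around the ring in the reactant. N9 carries one hydrogen and is doubly bonded to C3, which also holds the trifluoromethyl group and O4. O4 is bonded to C2, C2 to C7, and C7 is doubly bonded to C1, which bears the cyclopropyl group. N9 and C1 are the two ends of the chain.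

Compare this with the product. N9-C1 forms and O4-C2 breaks. C3-O4 rises to a double bond, and so does C2-C7. N9-C3 drops to a single bond, and C7-C1 drops to a single bond. As drawn, from left to right, this step is a [3,3]-sigmatropic rearrangement of an allylic imidate to an amide (the Overman type).

Two questions follow from here. How high does the saddle point stand above the reactant? And what becomes of that height when the same geometries are taken to other levels of theory?

A barrier means nothing until its convention is named, and ours is this: unless something else is named, an energy here is an electronic energy at ωB97M-V/def2-TZVP on geometries from B3LYP-D3(BJ)/def2-SVP in the gas phase, and a barrier is counted from the reactant at its lowest located minimum. This saddle point has a barrier in electronic energy above the reactant at its lowest located minimum at ωB97M-V/def2-TZVP//B3LYP-D3(BJ)/def2-SVP in the gas phase that comes to 34.8 kcal/mol. That is one correct answer to your question, and the others belong to the same three structures.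

Keep those structures and change only the way their energies are evaluated. On the geometries optimised at B3LYP-D3(BJ)/def2-SVP, the saddle point's and those of the minima on both sides, the barrier in electronic energy above the reactant at its lowest located minimum in the gas phase comes to 29.5 kcal/mol at B3LYP-D3(BJ)/def2-SVP, 35.9 kcal/mol at M06-2X/6-311+G(d,p), 33.9 kcal/mol at PBE0-D3(BJ)/def2-SVP, 33.8 kcal/mol at ωB97X-D/6-311+G(d,p) and 34.8 kcal/mol at ωB97M-V/def2-TZVP.

Each of the other levels can also be measured against the level that supplied the geometries. Take the three shifts one at a time. In electronic energy in the gas phase, the change from B3LYP-D3(BJ)/def2-SVP to M06-2X/6-311+G(d,p)//B3LYP-D3(BJ)/def2-SVP raises the barrier, counted from the reactant at its lowest located minimum, by 6.4 kcal/mol. Next, in electronic energy in the gas phase, the change from B3LYP-D3(BJ)/def2-SVP to PBE0-D3(BJ)/def2-SVP//B3LYP-D3(BJ)/def2-SVP raises the barrier, counted from the reactant at its lowest located minimum, by 4.4 kcal/mol. Finally, in electronic energy in the gas phase, the change from B3LYP-D3(BJ)/def2-SVP to ωB97X-D/6-311+G(d,p)//B3LYP-D3(BJ)/def2-SVP raises the barrier, counted from the reactant at its lowest located minimum, by 4.3 kcal/mol.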